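Hydrogen member: `[CH:2]#[N+:6][CH2-:1].CC(C)(Br)[CH:7]=[O:3]>>CC(C)(Br)[C@@H:7]1[CH:2]=[N:6][CH2:1][O:3]1`

Ethyl member: `CC[C:2]#[N+:6][CH2-:1].CC(C)(Br)[CH:7]=[O:3]>>CC[C:2]1=[N:6][CH2:1][O:3][C@H:7]1C(C)(C)Br`

Taken from left to right as drawn, the one reaction is a 1,3-dipolar cycloaddition of a nitrile ylide to a carbonyl group and so is the other.

Same in both the hydrogen member and the ethyl member: the carbonyl partner on the left-hand side, an aldehyde with C7 double-bonded to O3 and, on C7, a carbon bearing bromine and two methyl groups. The other left-hand molecule is a nitrile ylide in both cases: C2 is triple-bonded to N6, N6 is joined to the methylene carbon C1, N6 has a positive formal charge and C1 a negative one.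

The right-hand side of each reaction is one molecule with a five-membered ring. Around that ring run C7, C2, N6, C1 and O3. Note for both members: C2-C7 forms and C1-O3 forms, and neither bond exists on the left-hand side. C7-O3 drops to a single bond. The triple bond at C2 is gone, replaced on the right-hand side by a double bond to N6, and both formal charges are gone too.

The one changed group sits on C2: a hydrogen in the hydrogen member, an ethyl group in the ethyl member. On both sides of each reaction it stands directly on C2, an atom that gains a new bond, and on the right-hand side C2 is a ring atom.

The four numbers rest on the structures optimised at B3LYP-D3(BJ)/def2-SVP, on which the harmonic frequencies are computed at the same level; either member's reaction energy is a difference between the separate, relaxed molecules of the two sides: right-hand side less left-hand side; what is compared throughout is the reaction energy at B3LYP-D3(BJ)/def2-SVP in the gas phase; which member has the lower, that is the more negative, reaction energy is said only for differences above 1.0 kcal/mol; each free energy is that of ideal gases at 1 atm and 298.15 K; both reactions join two molecules into one; the entropy lost with the free motion of two molecules enters only the free energy, with a plus sign.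

The hydrogen member's reaction energy in electronic energy amounts to -56.7 kcal/mol, the ethyl member's to -58.4 kcal/mol: a difference of 1.7 kcal/mol, and the ethyl member lies lower.

In free energy, -37.3 kcal/mol is computed as the reaction energy of the hydrogen member, -38.4 kcal/mol as that of the ethyl member; the two differ by 1.1 kcal/mol, with the ethyl member the lower.

On paper, the ethyl member's reaction forwards and the hydrogen member's backwards add up to an exchange, whose energy is the ethyl member's reaction energy less the hydrogen member's.

From electronic energy to free energy, +19.4 kcal/mol is the shift of the hydrogen member's reaction energy and +20.0 kcal/mol that of the ethyl member's: the difference goes from -1.7 kcal/mol to -1.1 kcal/mol, a change of 0.6 kcal/mol.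

From 33 reactions of this class 35 pairs were formed and counted: the median shift of a reaction energy is 19.6 kcal/mol in size, the median change of a difference 0.6 kcal/mol; eight in ten differences change by 0.8 kcal/mol or less; for the 25 pairs that can be ranked in electronic energy, the ranking in free energy is the same in 19, reversed in none and too close to call in 6; this pair was itself counted.

In the case of one more pair from this class, take the difference as it stands in electronic energy and use that value in free energy: eight pairs out of ten stay within 0.8 kcal/mol; the ranking is kept in 19 of 25 ranked pairs; one reaction energy alone shifts by 19.6 kcal/mol in the median, at least double the 0.6 kcal/mol of a difference; the 0.8 kcal/mol reflects how the differences scatter, not how accurate the harmonic treatment is.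

This pair's own difference changes by 0.6 kcal/mol between the two settings, within the rule's 0.8 kcal/mol; and the ethyl member keeps the lower reaction energy from electronic energy to free energy.

How often such an estimate holds was counted on some computed cases of the class; for further cases it may hold less often.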